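Which groups sit on the reacting atoms of `COC(=O)c1ccc([C:6]2=[CH:9][C@@H:3]3O[C@H:8]2[CH:4]=[CH:2]3)cc1>>COC(=O)c1ccc([C:6]#[CH:9])cc1.o1[cH:3][cH:2][cH:4][cH:8]1`? C6 carries the benzene ring, and that ring bears the methyl ester group at the position opposite C6. C9, the double-bond partner of C6, carries one hydrogen and no other group. C3 and C8 are the two bridgehead carbons: each bears one hydrogen and is bonded to the bridging oxygen. C2 and C4 each carry one hydrogen and are joined by the second carbon-carbon double bond of the bicycle.

What does the skeleton look like? The six carbons form a six-membered ring, and the oxygen spans two opposite corners of it. This gives two five-membered rings that share the oxygen and both bridgeheads. The double bonds C6-C9 and C2-C4 stand on opposite sides of the six-membered ring, with a bridgehead at each end of both.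

Which bonds have to go? The right-hand side shows furan, whose five-membered ring contains C3, C2, C4, C8 and the oxygen, and an alkyne made of C6 and C9 with the benzene ring still on C6. So C3-C9 breaks and C8-C6 breaks: two bonds break, and none forms.

What becomes of the remaining bonds of the ring? Going round the six-membered ring, every one of its six bonds changes, broken bonds and strengthened bonds in turn with the one weakened bond. The oxygen keeps its bonds to C3 and C8 and ends up as the ring oxygen of furan. The ester group and the benzene ring stay untouched.

How high is the saddle point of this cleavage? No structure was relaxed in a solvent: each number there rests on single points at the gas-phase geometries and is set against the gas phase; energies are electronic, at B3LYP-D3(BJ)/def2-SVP, the barrier counted from the minimum at the reactant end of the path; 0.5 kcal/mol or less counts as about the same. The calculation finds a barrier of 34.6 kcal/mol in the gas phase for this cleavage.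

Acetonitrile raises the barrier by 0.5 kcal/mol in the conductor-like model and raises it by 0.9 kcal/mol in SMD: the first counts as about the same as in the gas phase. Toluene raises the barrier by 0.3 kcal/mol in the conductor-like model and raises it by 0.6 kcal/mol in SMD: the first counts as about the same as in the gas phase. Acetonitrile and toluene leave the barrier about where the other does, 0.2 kcal/mol apart, both in the conductor-like model.

Which atoms take part in the bond changes of this step? By charge is meant the IAO charge. The labelled atoms are the six carbons C2, C3, C4, C6, C8 and C9 of the bicycle as drawn, and at them C3-C9 and C8-C6 break, C3-C2 and C4-C8 rise to double bonds, C6-C9 rises to a triple bond and C2-C4 drops to a single bond. The labelled atoms bear about as much charge, whatever its sign, at the transition state as at the reactant end of the path. In every 100 steps computed alike whose labelled atoms bear about as much charge, signs aside, at the transition state, acetonitrile in the conductor-like model lowers the barrier in 51, raises it in 16 and leaves it about the same in 33: this step belongs to the 33 with about the same barrier; in SMD acetonitrile raises this step's barrier. On the same geometries the more reliable ωB97M-V/def2-TZVP gives this step a gas-phase barrier of 41.9 kcal/mol.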